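I start with what is drawn. The reactant is `CC(C)O/[CH:6]=[CH:8]/[CH2:2][O:9][C:5]#[N:4]`. C6 is an alkene carbon and it carries the isopropoxy group. C6 is doubly bonded to C8. C8 is joined to the methylene carbon C2, and C2 hangs on O9. O9 belongs to the cyanate group, where C5 sits between O9 and N4, with a triple bond drawn to N4.

Now the product, `CC(C)O[C@H:6]([CH:8]=[CH2:2])[N:4]=[C:5]=[O:9]`. N4 is bonded to C6, and C6 keeps its isopropoxy group. C2 is a terminal alkene carbon. The group on nitrogen is an isocyanate.

I list the changes. N4-C6 forms. O9-C2 breaks. C8-C6 drops to a single bond. C2-C8 rises to a double bond. N4-C5 goes from triple to double as drawn, and C5-O9 rises to a double bond. I count the atoms involved: N4, C5, O9, C2, C8, C6. That makes a ring of six atoms at the transition state.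

What would one expect from the structures alone? The forecaster reasoned that all six atoms would shift in one cyclic pass through one saddle point, so that the path should have a single stage with no intermediate. It thought the bond from carbon to the cyanate oxygen was weak, so that it should stretch before the nitrogen end had taken hold of its carbon. The forecaster pictured the saddle point as roughly midway between the two ends. The forecaster argued that the isopropoxy oxygen would support positive character growing on the allyl part, so the barrier should sit below that of a plain allyl cyanate. It still expected a climb that would need some real effort.

Now I walk the path. I need conventions before any number. On energies: unless something else is named, an energy here is an electronic energy at B3LYP-D3(BJ)/def2-SVP in the gas phase, and a barrier is counted from the minimum at the reactant end of the path. On bonding: the bond orders are of Wiberg's kind, in the IAO basis.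

I go straight to the top of the profile and look at the two bonds that define the ring. There, at 26% of the stretch of the path in which the bonds change the electronic energy at B3LYP-D3(BJ)/def2-SVP in the gas phase is 6.6 kcal/mol above the minimum at the reactant end of the path, with N4-C6 at 2.70 Å (bond order 0.09), O9-C2 at 2.04 Å (0.32). That point is the saddle, and the climb comes out as a 6.6 kcal/mol barrier in electronic energy above the minimum at the reactant end of the path at B3LYP-D3(BJ)/def2-SVP in the gas phase. A single-point energy on the same geometry yields a 10.7 kcal/mol barrier in electronic energy above the minimum at the reactant end of the path at ωB97M-V/def2-TZVP//B3LYP-D3(BJ)/def2-SVP in the gas phase. On the height, the blind forecast of 17.0 kcal/mol for the barrier in electronic energy above the minimum at the reactant end of the path at B3LYP-D3(BJ)/def2-SVP in the gas phase came out 10.4 kcal/mol too high.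

Where does the saddle lie between the two ends? The blind forecast that the transition state would be central does not hold: judged by how far the bond changes have come, the transition state is early.

Next I ask about the sequence of the two bonds. The forecast that O9-C2 would change before N4-C6 along the path holds: along the path O9-C2 changes before N4-C6.

Then I ask whether anything interrupts the descent. As for the profile's shape, the forecast that the path would run in one stage holds: the path has a single stage.

I finish near the product end. What I look at there is the contact of nitrogen with C6 and the gap between the oxygen and C2: at 97% of the stretch of the path in which the bonds change the electronic energy at B3LYP-D3(BJ)/def2-SVP in the gas phase is 14.8 kcal/mol below the minimum at the reactant end of the path, with N4-C6 at 1.58 Å (bond order 0.81), O9-C2 at 2.87 Å (0.01).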